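What could the forecaster see, and what lay out of sight? In view were a drawing and a list of the bonds that change. The drawing is `C=[C:7](/[CH:5]=[C:1](/N)[N:9]=[CH2:8])[CH2:4]C>>C=[C-:7]/[CH:5]=[C:1](/N)[N+:9](=[CH2:8])[CH2:4]C`. Out of sight lay every energy, every length and every bond order.

The drawing itself can be read by anyone. On the left, C4 carries a methyl group and is bonded to C7. C7 also holds a double bond to a methylene end and a single bond to C5. C5 is doubly bonded to C1, C1 bears an amino group and N9, and N9 is doubly bonded to the methylene carbon C8. On the right, C4 sits on N9, N9 carries a formal positive charge and C7 a formal negative one. So C4-N9 forms and C4-C7 breaks, and C4 has moved from one end of the chain to the other.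

What can be reasoned from that alone? The forecaster pictured an intramolecular substitution at the saturated carbon C4. The lone pair of N9 would act as the nucleophile, and C7 would have to depart as a carbanion. The forecaster judged that the charge separation in the product would be very costly, and it reasoned that the step would be strongly uphill. It thought that the amino group on C1 would help N9 somewhat. The forecaster inferred one figure for the barrier from these costs. It argued that so uphill a step should have a transition state resembling the product, and it expected a late saddle point. It reasoned that the loop would keep both partial bonds from growing very long, and it guessed one length for each.

Each of these claims needs a number before it can be weighed, and the height of the climb comes first. Barriers are counted from the minimum at the reactant end of the path; unless something else is named they are given in electronic energy, in the gas phase, at ωB97M-V/def2-TZVP//B3LYP-D3(BJ)/def2-SVP. What does the whole step cost? The calculation gives a reaction energy of 50.5 kcal/mol in electronic energy between the minima at the two ends of the path at ωB97M-V/def2-TZVP//B3LYP-D3(BJ)/def2-SVP in the gas phase. And the climb itself? In the calculation, on the geometries optimised at B3LYP-D3(BJ)/def2-SVP, the saddle point's and those of the minima on both sides, the barrier in electronic energy above the minimum at the reactant end of the path in the gas phase comes to 87.3 kcal/mol at B3LYP-D3(BJ)/def2-SVP, 93.8 kcal/mol at M06-2X/def2-TZVP and 95.4 kcal/mol at ωB97M-V/def2-TZVP. The blind forecast of 55.0 kcal/mol for the barrier in electronic energy above the minimum at the reactant end of the path at ωB97M-V/def2-TZVP//B3LYP-D3(BJ)/def2-SVP in the gas phase lies 40.4 kcal/mol under the calculated value.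

Next to be known is the geometry at the crest, beginning with the bond that breaks. The path begins with C4-C7 measuring 1.52 Å at the reactant end of the path. The optimised geometry then has C4-C7 measuring 2.50 Å at the transition state. The forecast of 2.20 Å for C4-C7 is 0.30 Å shorter than the calculated value.

What of the new bond on the nitrogen? The path ends with C4-N9 measuring 1.47 Å at the product end of the path. The computed crest structure has C4-N9 measuring 2.16 Å at the transition state. The forecast of 2.00 Å for C4-N9 is 0.16 Å shorter than the calculated value.

Distances alone leave open how much bonding each contact still carries. By bond order is meant the Wiberg bond order in the IAO basis, by charge the IAO charge, at B3LYP-D3(BJ)/def2-SVP. The two bonds in question show a C4-N9 bond order of 0.36 at the transition state and a C4-C7 bond order of 0.28. The chain and the methylene end show a C7-C5 bond order of 1.55, a C8-N9 bond order of 1.65 and a C1-C5 bond order of 1.27.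

Which motion carries the molecule over the crest? The structure has a single imaginary frequency of 471i cm-1. C4-N9 makes up 34% of the stretching of the two forming and breaking bonds in the imaginary mode, and C4-C7 makes up 66% of the stretching of the two forming and breaking bonds in the imaginary mode.

Do the two bonds move as one event? Along the path the bonds change in one stage, with a synchronicity of 0.68 at the transition state. As for their sequence, along the path C4-N9 lags behind C4-C7. How much of each change is done at the crest? C4-N9 stands at 37% of its change in bond order at the transition state, while C4-C7 stands at 72% of its change in bond order. On average the two forming and breaking bonds stand at 55% of their change in bond order.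

Where on the path, then, does the crest lie? The blind forecast that the transition state would be late does not hold: the saddle point is central.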